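Of the six ring atoms of the tetrazine `C[c:8]1[n:7][n:6][cH:5][n:2][n:3]1`, C8 carries a methyl group and C5 a hydrogen atom; the other four, N2, N3, N6 and N7, are nitrogen atoms and carry no substituent. Each ring carbon has a nitrogen on either side: C8 lies between N3 and N7, and C5 between N2 and N6. C5 and C8 therefore stand opposite each other across the ring, joined by two paths of two nitrogen atoms each. The second reactant, `COC[CH:4]=[CH2:1]`, is an alkene with a methylene end, C1, and an inner carbon, C4, which bears one hydrogen atom and a methoxymethyl group. The ether oxygen of that group is one carbon away from C4. The methyl group thus stands directly on a reacting carbon of the ring, and the methoxymethyl group directly on a reacting carbon of the alkene. The product as drawn is `COC[C@H:4]1[C@H:5]2[N:6]=[N:7][C@:8](C)([N:3]=[N:2]2)[CH2:1]1`, and its connections tell which bonds change. C8 is now bonded to C1, and C5 to C4: two bonds form in this step, C8-C1 and C5-C4, and each joins one end of the alkene to one ring carbon. The methyl-bearing C8 takes up the methylene end, and C5, with its hydrogen atom, takes up the carbon with the methoxymethyl group. C1-C4 drops to a single bond. In the former ring, N3-N2 and N7-N6 rise to double bonds, and C8-N3, N2-C5, C8-N7 and N6-C5 drop to single bonds. The product is a bicycle: C5 and C8 are bridgeheads joined by three two-atom bridges, N7-N6, N3-N2 and C1-C4. Any two of these bridges, with the bridgeheads, make up a six-membered ring. Energies are electronic, at B3LYP-D3(BJ)/def2-SVP; the barrier is counted from the complex of the two partners; each number in a solvent rests on single points at the gas-phase geometries and is set against the gas phase; 0.5 kcal/mol or less counts as about the same. The calculation finds a barrier of 15.1 kcal/mol in the gas phase for this step. For acetonitrile, the conductor-like model lowers the barrier by 1.7 kcal/mol; SMD lowers it by 0.8 kcal/mol. For toluene, the conductor-like model lowers the barrier by 0.9 kcal/mol; SMD raises it by 0.8 kcal/mol. Of the two solvents in the conductor-like model, acetonitrile gives the lower barrier, by 0.8 kcal/mol. By charge is meant the IAO charge. The labelled atoms are, as drawn, the ring atoms C5, C8, N2, N3, N6 and N7 of the tetrazine and the alkene carbons C1 and C4; at them C8-C1 and C5-C4 form, C1-C4, C8-N3, N2-C5, C8-N7 and N6-C5 drop to single bonds, and N3-N2 and N7-N6 rise to double bonds. At the transition state the labelled atoms bear about as much charge, signs aside, as at the reactant end of the path: within 0.10 e. Take the 8,461 steps computed alike whose labelled atoms bear about as much charge, signs aside, at the transition state, within 0.10 e: in every 100 of them acetonitrile in the conductor-like model lowers the barrier in 54, leaves it about the same in 33 and raises it in 13; this step is among the 54 with the lower barrier; in SMD acetonitrile lowers this step's barrier.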